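`C[C:1]1=[CH:8][CH:4]=[CH:6]C1.C[CH:7]=[O:5]`

The bonds of this step change within a ring of six atoms at the transition state, made up of C1, C8, C4 and C6 of the cyclic diene `C[C:1]1=[CH:8][CH:4]=[CH:6]C1` and of C7 and O5 of the aldehyde `C[CH:7]=[O:5]`; the arrangement is endo. Two bonds form: C1-C7 is a new bond, and C6-O5 closes the ring on the oxygen side. Within the diene, C1-C8 drops to a single bond, C4-C6 drops to a single bond, and C8-C4 rises to a double bond. In the aldehyde, C7-O5 drops to a single bond. The outcome is the bridged bicyclic ether `C[C@@H:7]1[O:5][C@@H:6]2[CH:4]=[CH:8][C@@:1]1(C)C2`, in which C1 still carries its methyl group and C7 carries the other.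

The drawn structures fix what changes; they are silent on the cost. How high is the saddle point? And from which starting point is that height to be counted, given that two molecules must meet?

A convention is needed for the discussion: unless something else is named, an energy here is an electronic energy at ωB97M-V/def2-TZVP on geometries from B3LYP-D3(BJ)/def2-SVP in the gas phase, and a barrier is counted from the separated molecules. On that footing the calculation gives a 21.3 kcal/mol barrier in electronic energy above the separated molecules at ωB97M-V/def2-TZVP//B3LYP-D3(BJ)/def2-SVP in the gas phase.

What does the count give from the other starting point that two molecules offer? The same saddle point then stands as a 26.5 kcal/mol barrier in electronic energy above the complex of the two partners at ωB97M-V/def2-TZVP//B3LYP-D3(BJ)/def2-SVP in the gas phase. How far apart do the two zeros lie at the level of the geometries themselves? There, counted from the complex of the two partners the barrier in electronic energy at B3LYP-D3(BJ)/def2-SVP in the gas phase is 7.3 kcal/mol higher than counted from the separated molecules. The depth of the complex is no sharp number here: in a double-zeta basis close partners borrow each other's basis functions, and that lowers both the complex and the transition state by a few kcal/mol against the separated molecules.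

What remains is the level of theory, with all geometries left untouched. Side by side, with the saddle point and the minima on both sides kept as optimised at B3LYP-D3(BJ)/def2-SVP, the barrier in electronic energy above the separated molecules in the gas phase comes to 17.9 kcal/mol at B3LYP-D3(BJ)/def2-SVP, 21.7 kcal/mol at B3LYP-D3(BJ)/def2-TZVP, 14.9 kcal/mol at PBE0-D3(BJ)/def2-SVP, 17.6 kcal/mol at PBE0-D3(BJ)/def2-TZVP and 21.3 kcal/mol at ωB97M-V/def2-TZVP. Each of these can be read as a shift against the geometry's own level. For the change of basis alone, set against B3LYP-D3(BJ)/def2-SVP, B3LYP-D3(BJ)/def2-TZVP//B3LYP-D3(BJ)/def2-SVP raises the barrier, counted from the separated molecules, by 3.8 kcal/mol, both in electronic energy in the gas phase. For the change of functional alone, set against B3LYP-D3(BJ)/def2-SVP, PBE0-D3(BJ)/def2-SVP//B3LYP-D3(BJ)/def2-SVP lowers the barrier, counted from the separated molecules, by 3.0 kcal/mol, both in electronic energy in the gas phase. With both changed, set against B3LYP-D3(BJ)/def2-SVP, PBE0-D3(BJ)/def2-TZVP//B3LYP-D3(BJ)/def2-SVP moves the barrier, counted from the separated molecules, by 0.3 kcal/mol, which counts as about the same, both in electronic energy in the gas phase.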